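Which bonds have to be made and broken in `CC(C)[C:9]#[CH:6].C[B:4](Cl)[Cl:1]>>CC(C)/[C:9](=[CH:6]/[B:4](C)Cl)[Cl:1]`?

As drawn, from left to right, this step is a haloboration of an alkyne, boron and the halogen adding to one side over four centres.

C6-B4 and C9-Cl1 have to be made, and B4-Cl1 has to be broken. On the left stand two molecules. One is the alkyne `[CH:6]#[C:9]C(C)C`, with the triple bond C6-C9: C6 is its terminal carbon and bears a hydrogen, while C9 is its inner carbon and bears an isopropyl group. The other is the borane `C[B:4](Cl)[Cl:1]`, in which B4 bears a methyl group and two chlorine atoms, Cl1 being one of them. On the right stands one molecule, `C[B:4](Cl)/[CH:6]=[C:9](\[Cl:1])C(C)C`, an alkene in which C6 carries the boron group and C9 carries Cl1 beside the isopropyl group. C6-C9, drawn triple on the left, is drawn double here. The drawing sets B4 and Cl1 cis to each other across that double bond, and the isopropyl group trans to B4.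

In this class two molecules become one; a single level serves throughout, B3LYP-D3(BJ)/def2-SVP in the gas phase, for geometries and harmonic frequencies too; a reaction energy here is the product side's energy less the reactant side's, taken between the separate, relaxed molecules of the two sides. In electronic energy the reaction energy is -21.9 kcal/mol, with zero-point energy -19.0 kcal/mol: this step's correction comes to +2.9 kcal/mol. Zero-point energy is what vibrations hold even at absolute zero; two molecules end as one, so free motion has turned into further vibrations, and the product side holds more zero-point energy. Whatever the class, over 22,029 computed steps in which two molecules become one, the largest with 28 non-hydrogen atoms, the correction has a median of +4.5 kcal/mol, and four in five lie between +3.4 kcal/mol and +5.6 kcal/mol; where no class is known, add 4.5 kcal/mol to the electronic reaction energy and keep a margin of 1.1 kcal/mol. That count is mostly of cycloadditions, though, and a whole class of any kind can lie outside its margin. For the 62 steps counted in this class alone the correction has a median of +2.7 kcal/mol and spans +2.4 kcal/mol to +3.1 kcal/mol in four cases of five; this step's own correction lies inside that range. On a further step of the class the estimate of the reaction energy with zero-point energy is its electronic reaction energy plus 2.7 kcal/mol, give or take 0.4 kcal/mol (how far that range reaches from its median); the margins told here describe the correction's spread, not the reaction energy's accuracy. Here the rule by the count of molecules yields -17.4 kcal/mol and the calculation -19.0 kcal/mol: a gap of 1.6 kcal/mol, outside that rule's margin of 1.1 kcal/mol. The class's rule yields -21.9 kcal/mol plus 2.7 kcal/mol, that is -19.2 kcal/mol, and leaves 0.2 kcal/mol to the computed -19.0 kcal/mol: inside the class's margin of 0.4 kcal/mol; on this step the class's rule is the closer of the two.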